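Exam question: for the step `COC(=O)[C:1]1=[CH:4][C@H:9]2[C:7](=O)[O:3][C@@H:8]1[CH:11]=[C:2]2c1ccccn1>>COC(=O)[c:1]1[cH:4][cH:9][c:2](-c2ccccn2)[cH:11][cH:8]1.O=[C:7]=[O:3]`, how high is the barrier, how long are the two breaking bonds at its transition state, and where on the path does that transition state stand?

On seeing the structures, the forecaster thought of the driving force. A bridged lactone that gives a benzene ring and carbon dioxide should gain a very large amount of energy. The forecaster reasoned that so large a gain would put the transition state early. It expected both breaking bonds to be only moderately stretched there.

As drawn, from left to right, this step is a retro-Diels-Alder loss of carbon dioxide from the bicyclic adduct of a 2-pyrone and an alkyne.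

The reactant is a bicycle, and its carbon ring has six members. Going round that ring one meets C1, C4, C9, C2, C11 and C8. C1 carries the methyl ester group, and C2 carries the pyridyl group through the ring carbon next to its nitrogen. The drawing has C4-C1 and C2-C11 as double bonds. C9 and C8 are the bridgeheads, and a bridge of two atoms spans them: the carbonyl carbon C7 and the ring oxygen O3. C7 keeps its carbonyl oxygen and stays bonded to O3, so those three atoms leave as carbon dioxide. For that, C9-C7 and C8-O3 must break. What remains is a benzene ring with the ester group on C1 and the pyridyl group on C2, at opposite corners.

The forecaster reasoned that the two bonds would break unevenly. It argued that O3 could carry developing negative character while C7 was already electron-poor. It concluded that cleavage of C8-O3 should run ahead of cleavage of C9-C7. The forecaster inferred that C8-O3 would be somewhat longer than C9-C7 at the transition state.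

For the barrier, the forecaster reasoned that the ester group on C1 would withdraw electrons from the diene fragment. It thought that the pyridyl group on C2 would conjugate with the forming ring. Both groups should stabilize the developing ring, and they should lower the barrier somewhat relative to an unsubstituted parent. The forecaster assumed that the entropy gain of losing a small molecule would help the free energy only a little at the transition state.

Now the calculation. The path has a single stage, and the transition state has a single imaginary frequency of 544i cm-1. Of the stretching of the two breaking bonds in the imaginary mode, C8-O3 makes up 58%.

Take the bond from the bridgehead C9 to the carbonyl carbon C7: the optimised structures give a C9-C7 distance of 1.55 Å at the reactant end of the path and a C9-C7 distance of 1.74 Å at the transition state. The forecast of 2.00 Å for C9-C7 is 0.26 Å longer than the calculated value. The other bridge bond comes with a C8-O3 distance of 1.47 Å at the reactant end of the path and a C8-O3 distance of 1.92 Å at the transition state. The forecast of 2.15 Å for C8-O3 is 0.23 Å longer than the calculated value.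

How far have the bonds come at that point? By bond order is meant the Wiberg bond order in the IAO basis, by charge the IAO charge, at B3LYP-D3(BJ)/def2-SVP. The bond order of C9-C7 at the transition state, 0.66, is larger than that of C8-O3, 0.45. The two bonds drawn double in the reactant show a C4-C1 bond order of 1.63 at the transition state and a C2-C11 bond order of 1.62. On the C9 side the ring has a C9-C4 bond order of 1.12 and a C9-C2 bond order of 1.07. On the C8 side it has a C1-C8 bond order of 1.13 and a C8-C11 bond order of 1.18. The departing bridge has an O3-C7 bond order of 1.40. As for progress, C9-C7 has made 27% of its change in bond order, and C8-O3 has made 49% of its change in bond order. The two breaking bonds have made 38% of their change in bond order on average. The blind forecast that the transition state would be early holds: the transition state is early.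

What remains is the energy. Energies are given in free energy (low modes after Grimme, 1 M) at ωB97M-V/def2-TZVP//B3LYP-D3(BJ)/def2-SVP in the gas phase, unless something else is named, and a barrier is counted from the minimum at the reactant end of the path. For the step as a whole the calculation has a reaction energy of -51.3 kcal/mol in free energy (low modes after Grimme, 1 M) between the minima at the two ends of the path at ωB97M-V/def2-TZVP//B3LYP-D3(BJ)/def2-SVP in the gas phase. On the way to the products stands a barrier in free energy (low modes after Grimme, 1 M) above the minimum at the reactant end of the path at ωB97M-V/def2-TZVP//B3LYP-D3(BJ)/def2-SVP in the gas phase that comes to 15.9 kcal/mol. The blind forecast of 21.0 kcal/mol for the barrier in free energy (low modes after Grimme, 1 M) above the minimum at the reactant end of the path at ωB97M-V/def2-TZVP//B3LYP-D3(BJ)/def2-SVP in the gas phase lies 5.1 kcal/mol over the calculated value.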